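In `COC[C:4]#[CH:1].C[S:7][OH:3]>>COC/[CH:4]=[CH:1]/[S@@:7](C)=[O:3]` the bonds to make are C4-H3 and C1-S7, and the bond to break is O3-H3. As drawn, from left to right, this step is a syn addition of a sulfenic acid to an alkyne over five centres, giving the vinyl sulfoxide. The alkyne, `[CH:1]#[C:4]COC`, is methyl propargyl ether: C1 is its terminal carbon and carries one hydrogen, and C4 is its internal carbon and carries a methoxymethyl group. The other reactant, `C[S:7][OH:3]`, is methanesulfenic acid: S7 carries a methyl group and O3, and O3 carries H3. The C4-C1 triple bond is drawn as a double bond in the product, `COC/[CH:4]=[CH:1]/[S@@:7](C)=[O:3]`. There C1 carries S7 and one hydrogen, and C4 carries the former H3 and the methoxymethyl group. S7 and the methoxymethyl group are drawn trans across the double bond. The sulfur-oxygen link, single in the acid, is drawn double in the sulfoxide. No structure was relaxed in a solvent model: each such model acts on the gas-phase geometries as they are; one level serves throughout, B3LYP-D3(BJ)/def2-SVP, and the energies are electronic; every barrier is taken from the separated molecules. The barrier of this step is 7.3 kcal/mol in the gas phase, 10.1 kcal/mol in a conductor-like polarizable continuum model of acetonitrile; that makes a shift of +2.8 kcal/mol. With 338 steps of this class counted, the median shift of the barrier is +3.0 kcal/mol; eight of ten lie between +2.3 kcal/mol and +3.7 kcal/mol; this step belongs to those counted and lies within that span. Should a further step of the class come up, the estimate of the barrier in the conductor-like model of acetonitrile is the value in the gas phase plus 3.0 kcal/mol, in most cases within 0.7 kcal/mol, the span's greatest distance from the median; the margin is as wide as the shift scatters in the class and says nothing of a model's accuracy. With this step's own numbers the rule reads 7.3 kcal/mol plus 3.0 kcal/mol, or 10.3 kcal/mol, beside 10.1 kcal/mol computed in the conductor-like model of acetonitrile, so that 0.2 kcal/mol lies between the two, inside the margin; with nothing added the gap would be 2.8 kcal/mol.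

How often such an estimate holds was counted on some computed cases of the class; for further cases it may hold less often.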